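Start with the groups at the reacting atoms, read straight off `CC(C)(C)[CH:10]=[CH2:3].C[C:4](=[O:8])[O:9][OH:7]>>CC(C)(C)[C@@H:10]1[CH2:3][O:7]1.C[C:4]([OH:8])=[O:9]`. The step drawn here, read from left to right, is an epoxidation of an alkene by a peracid (the Prilezhaev reaction).

The alkene is `[CH2:3]=[CH:10]C(C)(C)C`. C10 carries one hydrogen and a tert-butyl group, whose quaternary carbon is bonded directly to C10 and holds three methyl groups. C3, the other end of the double bond, is a terminal methylene with two hydrogens. The peracid is `C[C:4](=[O:8])[O:9][OH:7]`. A methyl group sits on C4, C4 is doubly bonded to O8 and singly bonded to O9, O9 is singly bonded to O7, and O7 is capped by H7. So the reacting atoms of this molecule form the chain O8, C4, O9, O7, H7.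

Now the changes, atom by atom. Three bonds form, two break, and three others change order. O7 is the atom handed over to the alkene. On the peracid side, O7-O9 breaks and O7-H7 breaks. On the alkene side, C3-O7 forms and C10-O7 forms, so one oxygen ends up bonded to both alkene carbons, and C3-C10 drops to a single bond. H7 stays within the peracid fragment: H7-O8 forms, which puts the hydrogen on the oxygen that was the carbonyl oxygen. At C4, C4-O8 drops to a single bond and O9-C4 rises to a double bond, so the carbonyl at C4 now runs to O9.

What is new in `CC(C)(C)[C@@H:10]1[CH2:3][O:7]1` is the three-membered ring of C3, C10 and O7. C10 is drawn there as a stereocentre bearing the tert-butyl group and one hydrogen, and C3 bears two hydrogens. The other product is acetic acid, `C[C:4](=[O:9])[OH:8]`, with H7 as its hydroxyl hydrogen on O8.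

Counted from the separated molecules; in this class two molecules meet at the saddle point; all at B3LYP-D3(BJ)/def2-SVP, geometries and harmonic frequencies too, as ideal gases at 298.15 K and 1 atm each. Added here are the changes in zero-point energy and thermal enthalpy and the entropy term, which is minus the temperature times the change in entropy. A correction of +11.4 kcal/mol leads from 10.8 kcal/mol in electronic energy to 22.2 kcal/mol in free energy. Two molecules become one unit at the saddle point, so free motion turns into vibration: the entropy term alone comes to +11.4 kcal/mol. Four in five of 177 counted reactions of the class show a correction from +10.2 kcal/mol to +11.8 kcal/mol, median +10.8 kcal/mol; here it lies inside that range. A margin of 1.0 kcal/mol around the electronic barrier plus 10.8 kcal/mol took in at least four in five of these reactions: keep it for a further reaction. Here: 21.6 kcal/mol by the sum, 22.2 kcal/mol by the calculation: 0.6 kcal/mol apart, inside the margin.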